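In the nitrile oxide `C=C[C:4]#[N+:3][O-:8]`, the carbon C4 carries a vinyl group and is bonded to N3, which in turn bears the oxygen O8, with a positive formal charge on N3 and a negative one on O8. In the six-membered ring ketone `O=C1CCC[CH:6]=[C:1]1Cl`, the double bond runs between C1 and C6. C1 carries the chlorine and stands next to the ketone carbon; C6 carries one hydrogen and a ring methylene group. The two ends of the nitrile oxide, C4 and O8, must each join one end of that double bond, and two orientations exist. On path 2, C4-C1 forms and O8-C6 forms, giving `C=C[C:4]1=[N:3][O:8][C@H:6]2CCCC(=O)[C@@:1]12Cl`. On path 1, C4-C6 forms and O8-C1 forms, giving `C=C[C:4]1=[N:3][O:8][C@:1]2(Cl)C(=O)CCC[C@H:6]12`. Each path closes a five-membered ring containing C4, N3, O8, C1 and C6, and in each C1-C6 drops to a single bond and C4-N3 drops from a triple to a double bond. The chlorine-bearing C1 ends up bonded to O8 on path 1 and to C4 on path 2.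

From these structures the forecaster reasoned that C6 would be the best site for a bond from the carbon end C4. The forecaster argued that the substituents on C1 would get in the way of a new carbon-carbon bond. It reasoned that the small oxygen end O8 would tolerate a substituted carbon much better than C4 would. The forecaster expected that path 1 would have the lower barrier. The forecaster also guessed how wide the gap between the two barriers would be.

What follows is electronic energy at ωB97M-V/def2-TZVP on geometries from B3LYP-D3(BJ)/def2-SVP in the gas phase wherever nothing else is named, with each barrier counted from the separated molecules. The blind forecast that path 1 would have the lower barrier does not hold: the barrier in electronic energy above the separated molecules at ωB97M-V/def2-TZVP//B3LYP-D3(BJ)/def2-SVP in the gas phase on path 1, 12.7 kcal/mol, is higher than that on path 2, 10.7 kcal/mol. On the size of the gap, the blind forecast of 4.0 kcal/mol for the gap by which path 1 would lie below the other, both barriers taken in electronic energy above the separated molecules at ωB97M-V/def2-TZVP//B3LYP-D3(BJ)/def2-SVP in the gas phase, came out 6.0 kcal/mol too large. Set against each other in the calculation, the barrier in electronic energy above the separated molecules at ωB97M-V/def2-TZVP//B3LYP-D3(BJ)/def2-SVP in the gas phase of path 1 lies 2.0 kcal/mol above that of path 2, and path 2 is favoured over path 1, of the paths computed.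

What do the two transition states look like? By bond order is meant the Wiberg bond order in the IAO basis, at B3LYP-D3(BJ)/def2-SVP. The transition state is early in both paths. The ring of path 2 takes shape through C4-C1 and O8-C6: C4-C1 has covered 30% of the way to its product bond order at the transition state of path 2, and O8-C6 has covered 32% of the way to its product bond order. O8-C6 and C4-C1 are about equally far along at the transition state of path 2. The ring of path 1 takes shape through C4-C6 and O8-C1: C4-C6 has covered 35% of the way to its product bond order at the transition state of path 1, and O8-C1 has covered 16% of the way to its product bond order. At the transition state of path 1, C4-C6 is further along than O8-C1. Averaged over each pair, the two forming bonds have made 31% of their change in bond order on average at the transition state of path 2, and the two forming bonds have made 26% of their change in bond order on average at the transition state of path 1. As a single index of the balance between the forming bonds, the synchronicity at the transition state of path 1, 0.63, is smaller than that at the transition state of path 2, 0.96.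

The two cycloadducts come next: the reaction energy in electronic energy between the separate, relaxed molecules of the two sides at ωB97M-V/def2-TZVP//B3LYP-D3(BJ)/def2-SVP in the gas phase on path 2, -45.8 kcal/mol, is higher than that on path 1, -47.0 kcal/mol. For the level that supplied the geometries, the barrier in electronic energy above the separated molecules at B3LYP-D3(BJ)/def2-SVP in the gas phase on path 2, 6.3 kcal/mol, and that on path 1, 6.9 kcal/mol, are about the same.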